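Let us start with what sits around the reacting atoms: `Fc1ccccc1[C:9]#[N+:8][S-:7].C[C:5]#[C:6]C=O>>C[c:5]1[s:7][n:8][c:9](-c2ccccc2F)[c:6]1C=O`. C9 carries a fluorophenyl ring and is triple-bonded to N8, and N8 carries S7 at the end of the chain. In the other partner, C5 carries a methyl group and C6 carries the aldehyde group, with a triple bond joining the two. In the product `C[c:5]1[s:7][n:8][c:9](-c2ccccc2F)[c:6]1C=O` we count a five-membered ring. Two bonds form, C9-C6 and S7-C5.

The step drawn here, read from left to right, is a 1,3-dipolar cycloaddition of a nitrile sulfide to an alkyne.

We begin with a forecast made from the structures alone. The forecaster reasoned that the aldehyde on C6 would pull electron density out of the triple bond. It expected that pull to sharpen the match with the filled orbital of the dipole. The forecaster judged that bending both linear partners and losing freedom of motion should cost something, but that the good orbital match should keep the cost in check. For the whole step the forecaster reasoned that two pi bonds would be traded for two new single bonds and a stabilised ring. It thought one of those pi bonds should belong to an unstable dipole, and that the trade should release energy.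

Before we write an energy down, note that energies are given in electronic energy at ωB97M-V/def2-TZVP//B3LYP-D3(BJ)/def2-SVP in the gas phase, unless something else is named, and a barrier is counted from the separated molecules. The calculation arrives at a 6.9 kcal/mol barrier in electronic energy above the separated molecules at ωB97M-V/def2-TZVP//B3LYP-D3(BJ)/def2-SVP in the gas phase. The blind forecast of 12.0 kcal/mol for the barrier in electronic energy above the separated molecules at ωB97M-V/def2-TZVP//B3LYP-D3(BJ)/def2-SVP in the gas phase came out 5.1 kcal/mol too high.

Now we walk along the kinds of energy for this one saddle point. With zero-point energy on the board we write a 7.7 kcal/mol barrier in electronic energy with zero-point energy above the separated molecules at ωB97M-V/def2-TZVP//B3LYP-D3(BJ)/def2-SVP in the gas phase. Enthalpy comes next, as a 7.3 kcal/mol barrier in enthalpy above the separated molecules at ωB97M-V/def2-TZVP//B3LYP-D3(BJ)/def2-SVP in the gas phase. Free energy follows, and there we have a 20.9 kcal/mol barrier in free energy (harmonic, 1 atm) above the separated molecules at ωB97M-V/def2-TZVP//B3LYP-D3(BJ)/def2-SVP in the gas phase. Treating the low modes after Grimme, we write a 21.3 kcal/mol barrier in free energy (low modes after Grimme, 1 atm) above the separated molecules at ωB97M-V/def2-TZVP//B3LYP-D3(BJ)/def2-SVP in the gas phase. A standard state is the fixed reference concentration at which each dissolved species is counted in its free energy. On that footing the calculation has a 19.0 kcal/mol barrier in free energy (harmonic, 1 M) above the separated molecules at ωB97M-V/def2-TZVP//B3LYP-D3(BJ)/def2-SVP in the gas phase, and with the Grimme treatment a 19.4 kcal/mol barrier in free energy (low modes after Grimme, 1 M) above the separated molecules at ωB97M-V/def2-TZVP//B3LYP-D3(BJ)/def2-SVP in the gas phase.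

Next we hold the geometries still and vary the method. Keeping the structures of the saddle point and of the minima on both sides as B3LYP-D3(BJ)/def2-SVP gave them, the barrier in electronic energy above the separated molecules in the gas phase is 4.0 kcal/mol at B3LYP-D3(BJ)/def2-SVP, 13.3 kcal/mol at B3LYP/6-31G(d), 5.9 kcal/mol at B3LYP-D3(BJ)/def2-TZVP, 7.9 kcal/mol at ωB97X-D/def2-SVP and 6.9 kcal/mol at ωB97M-V/def2-TZVP. One pair at a time, in electronic energy in the gas phase, the change from B3LYP-D3(BJ)/def2-SVP to B3LYP/6-31G(d)//B3LYP-D3(BJ)/def2-SVP raises the barrier, counted from the separated molecules, by 9.3 kcal/mol. Next, in electronic energy in the gas phase, the change from B3LYP-D3(BJ)/def2-SVP to B3LYP-D3(BJ)/def2-TZVP//B3LYP-D3(BJ)/def2-SVP raises the barrier, counted from the separated molecules, by 1.9 kcal/mol. Likewise, in electronic energy in the gas phase, the change from B3LYP-D3(BJ)/def2-SVP to ωB97X-D/def2-SVP//B3LYP-D3(BJ)/def2-SVP raises the barrier, counted from the separated molecules, by 3.8 kcal/mol.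

Last come the continuum solvent models, four entries in all. To begin, going from the gas phase to a conductor-like polarizable continuum model of acetonitrile at B3LYP-D3(BJ)/def2-SVP, in electronic energy, raises the barrier, counted from the separated molecules, by 3.7 kcal/mol. Then going from the gas phase to the SMD (solvation model based on density) continuum model of acetonitrile at B3LYP-D3(BJ)/def2-SVP, in electronic energy, raises the barrier, counted from the separated molecules, by 4.7 kcal/mol. With the second solvent, going from the gas phase to a conductor-like polarizable continuum model of toluene at B3LYP-D3(BJ)/def2-SVP, in electronic energy, raises the barrier, counted from the separated molecules, by 1.9 kcal/mol. Also, going from the gas phase to the SMD (solvation model based on density) continuum model of toluene at B3LYP-D3(BJ)/def2-SVP, in electronic energy, raises the barrier, counted from the separated molecules, by 3.6 kcal/mol.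

Where does the step lead? We reach a -76.4 kcal/mol reaction energy in electronic energy between the minima at the two ends of the path at ωB97M-V/def2-TZVP//B3LYP-D3(BJ)/def2-SVP in the gas phase. We also note a -65.7 kcal/mol reaction energy in electronic energy between the minima at the two ends of the path at B3LYP-D3(BJ)/def2-SVP in the gas phase. We write a -89.6 kcal/mol reaction energy in electronic energy between the separate, relaxed molecules of the two sides at ωB97M-V/def2-TZVP//B3LYP-D3(BJ)/def2-SVP in the gas phase. The blind forecast of -78.0 kcal/mol for the reaction energy in electronic energy between the separate, relaxed molecules of the two sides at ωB97M-V/def2-TZVP//B3LYP-D3(BJ)/def2-SVP in the gas phase came out 11.6 kcal/mol too high.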